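In `O=[C:2]=[N:9]/[C:4](O)=[CH:5]/O` an isocyanate group hangs on N9, and N9 is bonded to C4. C4 carries a hydroxyl group and is drawn with a double bond to C5. C5 bears a hydrogen and a second hydroxyl group. C2 is the middle carbon of the isocyanate, held between its oxygen and N9. The product `O=[C:2]1[N:9]=[C:4](O)[CH:5]1O` contains a ring of four atoms, namely C2, N9, C4 and C5, with a carbonyl oxygen on C2 and one hydroxyl group each on C4 and C5. Reading one drawing against the other gives the bond changes. C5-C2 forms. C4-C5 drops to a single bond. C4-N9 rises to a double bond. N9-C2 drops to a single bond. Nothing is cut, so the chain simply closes on itself, and the reacting atoms form a ring of four atoms at the transition state.

From the structures alone, the forecaster reasoned that the two hydroxyl groups should make C5 a strongly nucleophilic carbon. It reasoned that C2 should be the electrophilic end of the molecule. Charge flow from the enol side toward the isocyanate was expected to ease the closure. Against this, the forecaster thought that building the small ring and giving up the conjugation of the open chain should cost energy. The forecaster concluded that the transition state should come late, with the ring almost closed. The forecaster argued that the path should run in one stage, since only one bond forms and the pi bonds would reorganise along with it.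

Following the path needs two conventions. For the energies, unless something else is named, an energy here is an electronic energy at B3LYP-D3(BJ)/def2-SVP in the gas phase, and a barrier is counted from the minimum at the reactant end of the path. For the bonds, the bond orders are of Wiberg's kind, in the IAO basis.

The place to look at the reactant end of the stretch is the gap between C5 and C2: 2% into the stretch of the path in which the bonds change, the electronic energy at B3LYP-D3(BJ)/def2-SVP in the gas phase stands at 24.0 kcal/mol above the minimum at the reactant end of the path; C5-C2 is 2.32 Å long (bond order 0.10). The top of the path comes next, and the calculation locates it: the transition state lies at 30% of the stretch of the path in which the bonds change. On that location, the blind forecast that the transition state would be late does not hold: judged by how far the bond changes have come, the transition state is central. The height of this summit is a barrier in electronic energy above the minimum at the reactant end of the path at B3LYP-D3(BJ)/def2-SVP in the gas phase that comes to 34.2 kcal/mol. Single-point refinement on the same geometries yields a barrier in electronic energy above the minimum at the reactant end of the path at ωB97M-V/def2-TZVP//B3LYP-D3(BJ)/def2-SVP in the gas phase that comes to 30.3 kcal/mol. The blind forecast of 28.0 kcal/mol for the barrier in electronic energy above the minimum at the reactant end of the path at B3LYP-D3(BJ)/def2-SVP in the gas phase lies 6.2 kcal/mol under the calculated value.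

Beyond the summit the thing to watch is again the distance across the ring, now at the product end of the stretch: 99% into the stretch of the path in which the bonds change, the electronic energy at B3LYP-D3(BJ)/def2-SVP in the gas phase stands at 20.6 kcal/mol above the minimum at the reactant end of the path; C5-C2 is 1.62 Å long (bond order 0.83). As to the course of the whole stretch, the blind forecast that the path would run in one stage holds: along the path the bonds change in one stage.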